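How does this four-membered ring open, and how high is the climb on the way?

Let us start at the reactant end of the path and simply read the molecule, `CO[C:4]1=[N:8][C@@H:7](c2ccc(C#N)cc2)[CH2:2]1`. The ring has four atoms: C4, N8, C7 and C2. C4 carries the methoxy group and is joined to N8 by a double bond. N8 is joined to C7 by a single bond. C7 carries one hydrogen and a benzene ring with a cyano group opposite the point of attachment. C2 is a methylene group, bonded to both C7 and C4, and it closes the ring. Going round the ring from C2, the drawing shows single, double, single, single.

Now write out the whole step, so that you can compare the two sides atom by atom: `CO[C:4]1=[N:8][C@@H:7](c2ccc(C#N)cc2)[CH2:2]1>>CO[C:4](/[N:8]=[CH:7]\c1ccc(C#N)cc1)=[CH2:2]`. The step drawn here, read from left to right, is a four-electron ring opening of a 1-azetine.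

Go through the labels on the right-hand side. C2-C7 breaks, and no azetine ring is left. C2-C4 rises to a double bond, which makes C2 a methylene end on C4. N8-C7 rises to a double bond. C4-N8 drops to a single bond. Read along the open chain of C2, C4, N8 and C7, and the drawing shows double, single, double. The methoxy group stays on C4, and the cyanophenyl group stays on C7.

We need two conventions for the numbers. The level is B3LYP-D3(BJ)/def2-SVP in the gas phase and the energies are given in electronic energy, unless something else is named; a barrier is counted from the minimum at the reactant end of the path. Bond orders are Wiberg bond orders in the IAO basis.

Now watch C2-C7, the bond that breaks. 25% into the stretch of the path in which the bonds change, the electronic energy at B3LYP-D3(BJ)/def2-SVP in the gas phase stands at 29.2 kcal/mol above the minimum at the reactant end of the path; C2-C7 is 2.01 Å long (bond order 0.75).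

How high is the top of the climb? The calculation gives the step a barrier of 36.5 kcal/mol in electronic energy above the minimum at the reactant end of the path at B3LYP-D3(BJ)/def2-SVP in the gas phase. Beside it stands a barrier of 42.5 kcal/mol in electronic energy above the minimum at the reactant end of the path at ωB97M-V/def2-TZVP//B3LYP-D3(BJ)/def2-SVP in the gas phase.

Where does the transition state lie? The transition state lies at 45% of the stretch of the path in which the bonds change. Judged by how far the bond changes have come, the transition state is central. The path runs in one stage.

What does C2-C7 look like at that spot? 45% into the stretch of the path in which the bonds change, the electronic energy at B3LYP-D3(BJ)/def2-SVP in the gas phase stands at 36.5 kcal/mol above the minimum at the reactant end of the path; C2-C7 is 2.23 Å long (bond order 0.49).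

Stay with C2-C7 along the path. 98% into that stretch the energy stands at 15.1 kcal/mol; C2-C7 is 2.72 Å long (bond order 0.09).

At 98% of that stretch the path is not yet at its end: the energy there lies 9.1 kcal/mol above the minimum at the product end of the path. The step has a 6.0 kcal/mol reaction energy in electronic energy between the minima at the two ends of the path at B3LYP-D3(BJ)/def2-SVP in the gas phase.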